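`CC[N:6]=[N+:3]=[N-:1].C/[CH:8]=[CH:4]/[N+](=O)[O-]>>CC[N:6]1[N:3]=[N:1][C@@H:8](C)[C@@H:4]1[N+](=O)[O-]`

`CC[N:6]=[N+:3]=[N-:1].CC/[CH:4]=[CH:8]/C>>CC[N:6]1[N:3]=[N:1][C@@H:8](C)[C@@H:4]1CC`

The pair shown is made of two reactions of a single class: each time, from left to right as drawn, a 1,3-dipolar cycloaddition of an azide to an alkene.

A single group separates the two drawings: the substituent on C4 is a nitro group in the nitro member and an ethyl group in the ethyl member. On the left-hand side of each reaction stand two separate molecules. One is ethyl azide, a chain of three nitrogen atoms, N6, N3 and N1, with its ethyl group on N6 and formal charges on N3 and N1. The other is an alkene whose double bond joins C4 and C8, with a methyl group on C8 and the varied group on C4. On the right-hand side of each reaction stands one molecule, with a ring of five atoms closed through N6, N3, N1, C8 and C4. That ring has two bonds that the left-hand side lacks: N6-C4 and N1-C8 are new bonds. N6-N3 drops to a single bond, and C4-C8 drops to a single bond. No pair of atoms bonded on the left-hand side is parted on the right. The varied group sits directly on C4, an atom whose bonds change, on the left-hand side; on the right-hand side it stands on that same atom, now the ring carbon bonded to N6 and C8.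

The four reaction energies are electronic energies, computed at B3LYP-D3(BJ)/def2-SVP; right-hand side less left-hand side, taken between the separate, relaxed molecules of the two sides: that is either member's reaction energy; which member has the lower, that is the more negative, reaction energy is said only for differences above 1.0 kcal/mol; structures are not part of the comparison: reactants and products are the gas-phase ones in both media.

Taken in the gas phase, the reaction energy is -29.1 kcal/mol in the nitro member's case and -29.4 kcal/mol in the ethyl member's; the two differ by 0.3 kcal/mol: too close to call.

For the reaction energy in a conductor-like polarizable continuum model of toluene the calculation returns -29.1 kcal/mol for the nitro member and -30.4 kcal/mol for the ethyl member; the ethyl member's reaction energy is the lower of the two, by 1.3 kcal/mol.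

Run the ethyl member's reaction forwards and the nitro member's backwards, on paper: the energy of that exchange is the ethyl member's reaction energy less the nitro member's.

The step from the gas phase to the conductor-like model of toluene changes the reaction energy of the nitro member by 0.0 kcal/mol and that of the ethyl member by -1.0 kcal/mol; the difference reads -0.3 kcal/mol in the gas phase and -1.3 kcal/mol in the conductor-like model of toluene and so changes by 1.0 kcal/mol.

For this class the count runs over 837 pairs, which draw on 758 reactions: the median sizes are 0.5 kcal/mol for the shift of a reaction energy and 0.3 kcal/mol for the change of a difference; in eight pairs out of ten the change stays at 0.7 kcal/mol or less; a lower member is named in the gas phase in 574 pairs; in the conductor-like model of toluene that member stays lower in 541, gives way in none, and the call is too close in 33; this pair was itself counted for the class.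

Given a further pair from this class, carry the difference in the gas phase over unchanged; eight times out of ten the difference in the conductor-like model of toluene lies within 0.7 kcal/mol of that; the lower member stays the lower in 541 of 574 pairs that can be ranked; for a single reaction energy the median shift is 0.5 kcal/mol: above a difference's 0.3 kcal/mol, yet under twice that; what is measured is the change of medium, not the error of the continuum model.

Carried over unchanged, this pair's difference would be off by 1.0 kcal/mol, outside the 0.7 kcal/mol allowed; and a ranking is possible in the conductor-like model of toluene (the ethyl member lower) but not in the gas phase.

How often such an estimate holds was counted on some computed cases of the class; for further cases it may hold less often.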